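Which bonds have to be made and broken in `C[C:9]#[C:2]C.C1COC([S:5][OH:8])O1>>C/[CH:9]=[C:2](\C)[S@:5](C1OCCO1)=[O:8]`, and what becomes of the energy of that step?

C9-H8 and C2-S5 have to be made, and O8-H8 has to be broken. The step drawn here, read from left to right, is a syn addition of a sulfenic acid to an alkyne over five centres, giving the vinyl sulfoxide.

On the left stand two molecules. One is an alkyne, a chain of four carbons with the triple bond C9-C2 in the middle and a methyl group on each of its two carbons. The other is the sulfenic acid, in which S5 is bonded to O8, O8 to H8, and S5 to a carbon of a ring. That ring is a dioxolane of five atoms: two oxygens, two methylene carbons, and one further carbon, lying between the two oxygens and carrying one hydrogen, through which the ring is attached.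

On the right stands a single molecule. C9-C2 is drawn double there, with a methyl group and the former H8 on C9, and a methyl group and S5 on C2. The double bond is drawn with H8 and S5 on one side and the two methyl groups on the other. O8 is drawn double to S5, whose three bonded partners are O8, C2 and the ring carbon. S5 is a stereocentre, drawn with a defined configuration.

The energies are electronic, in the gas phase; reaction energies are differences between the separate, relaxed molecules of the two sides; one set of geometries, optimised at B3LYP-D3(BJ)/def2-SVP, serves both levels. The reaction energy of this step is -23.6 kcal/mol at B3LYP-D3(BJ)/def2-SVP, -27.7 kcal/mol at B3LYP-D3(BJ)/def2-TZVP, a shift of -4.1 kcal/mol. Over 289 counted steps of this class, the shift has its median at -5.9 kcal/mol; -6.6 kcal/mol to -4.5 kcal/mol holds eight of ten; among those counted, this step lies over that span. For a further step of this class, take 5.9 kcal/mol off its reaction energy at B3LYP-D3(BJ)/def2-SVP to estimate the one at B3LYP-D3(BJ)/def2-TZVP, allowing 1.4 kcal/mol, that span's farthest reach from its median; the margin is on the shift between the two levels alone, not on how accurate either level is. This step by the rule: -23.6 kcal/mol less 5.9 kcal/mol comes to -29.5 kcal/mol, where B3LYP-D3(BJ)/def2-TZVP gives -27.7 kcal/mol, a gap of 1.8 kcal/mol, outside the margin.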